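Both reactants are six-membered unsaturated lactones, `O=[C:6]1[CH2:2][CH:1]=[C:5](C(F)(F)F)[CH2:3][O:9]1` and `O=[C:6]1[CH2:2][CH:1]=[C:5](F)[CH2:3][O:9]1`. Each ring runs from O9 through C6, C2, C1, C5 and C3 back to O9, with the carbonyl group on C6 and the double bond between C1 and C5. The two members differ at C5 alone, which bears a trifluoromethyl group in one and a fluorine atom in the other. C5 belongs to neither breaking bond. It is bonded to C1 and to C3, and C3 is the atom that loses its bond to O9. In the step C2-C6 breaks and C3-O9 breaks, while C6 and O9 leave as carbon dioxide. C2-C1, C5-C3 and C6-O9 rise to double bonds and C1-C5 drops to a single bond, which leaves a diene with the group on an internal carbon.

The forecaster reasoned that the departing oxygen would draw electron density away and leave positive charge spread over C3, C5 and C1. It expected the lone pair of a fluorine on C5 to feed into that fragment and stabilise the transition state, a mistaken premise, since C5 is the middle carbon of that allyl unit and a group there cannot share the charge by resonance. On the same premise, it expected the trifluoromethyl group to destabilise that charge because the group would have no lone pair to offer. The forecaster assumed that differences between the reactants would be small. The forecaster concluded that the fluoro member would have the lower barrier, and it guessed a definite gap between the two.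

The level is ωB97M-V/def2-TZVP//B3LYP-D3(BJ)/def2-SVP in the gas phase and the energies are given in electronic energy, unless something else is named; a barrier is counted from the reactant at its lowest located minimum. The blind forecast that the fluoro member would have the lower barrier does not hold: the barrier in electronic energy above the reactant at its lowest located minimum at ωB97M-V/def2-TZVP//B3LYP-D3(BJ)/def2-SVP in the gas phase for the fluoro member, 48.3 kcal/mol, is higher than that for the trifluoromethyl member, 46.9 kcal/mol. As for the size of the gap, the blind forecast of 2.0 kcal/mol for the gap by which the fluoro member would lie below the other, both barriers taken in electronic energy above the reactant at its lowest located minimum at ωB97M-V/def2-TZVP//B3LYP-D3(BJ)/def2-SVP in the gas phase, came out 3.4 kcal/mol too large. In the calculation, the barrier in electronic energy above the reactant at its lowest located minimum at ωB97M-V/def2-TZVP//B3LYP-D3(BJ)/def2-SVP in the gas phase of the fluoro member lies 1.4 kcal/mol above that of the trifluoromethyl member.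

The transition state of each member comes next. The group on C5 stands beside C3, and the bond to ask about here is C3-O9: C3-O9 at the transition state of the trifluoromethyl member, 2.10 Å, is shorter than that bond at the transition state of the fluoro member, 2.15 Å. The other breaking bond lies across the ring, at the far side of C1: C2-C6 at the transition state of the trifluoromethyl member, 1.83 Å, is longer than that bond at the transition state of the fluoro member, 1.76 Å. Each member also has its own ordering of these two bonds. Bond orders are Wiberg bond orders in the IAO basis, at B3LYP-D3(BJ)/def2-SVP. At the transition state of the trifluoromethyl member, C2-C6 is less advanced than C3-O9, and at the transition state of the fluoro member, C3-O9 is further along than C2-C6. Taking the two bonds as a pair, the mean share of their change in bond order that the two breaking bonds have made at the transition state of the trifluoromethyl member, 54%, and that at the transition state of the fluoro member, 51%, are about the same. How evenly they change is given by one number for each member: the synchronicity at the transition state of the trifluoromethyl member, 0.78, is larger than that at the transition state of the fluoro member, 0.70. As a point on the path, the transition state is central in both members.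

The step ends at carbon dioxide and the diene, `C=CC(=C)C(F)(F)F` or `C=CC(=C)F`: the reaction energy in electronic energy between the separate, relaxed molecules of the two sides at ωB97M-V/def2-TZVP//B3LYP-D3(BJ)/def2-SVP in the gas phase for the trifluoromethyl member, 1.9 kcal/mol, is higher than that for the fluoro member, -1.8 kcal/mol. A second pair of barriers belongs to the geometries themselves: the barrier in electronic energy above the reactant at its lowest located minimum at B3LYP-D3(BJ)/def2-SVP in the gas phase for the trifluoromethyl member, 42.2 kcal/mol, and that for the fluoro member, 42.7 kcal/mol, are about the same.

And how does the C2-C6 distance at the transition state stand beside the barrier?

In this pair the lower barrier in electronic energy above the reactant at its lowest located minimum at ωB97M-V/def2-TZVP//B3LYP-D3(BJ)/def2-SVP in the gas phase goes with the longer C2-C6 distance at the transition state.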